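Which bonds have to be made and broken between the labelled atoms in `c1ccc([C:6]#[N+:2][CH2-:9])cc1.COCC[C:7]#[CH:1]>>COCC[C:7]1=[CH:1][C:6](c2ccccc2)=[N:2][CH2:9]1`, and what stands at those atoms on each side of the step?

The step drawn here, read from left to right, is a 1,3-dipolar cycloaddition of a nitrile ylide to an alkyne.

C6-C1 and C9-C7 are the two bonds to be made, and each joins one end of the nitrile ylide to one end of the alkyne. No connection between atoms is gone on the product side. What is lost is bond multiplicity: the carbon-nitrogen triple bond between C6 and N2 is a double bond in the product, and C1-C7, a triple bond in the alkyne, is a double bond there.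

The nitrile ylide, `[CH2-:9][N+:2]#[C:6]c1ccccc1`, is neutral overall, with a formal positive charge on N2 and a formal negative charge on C9. A phenyl ring stands on C6, and C9 is a methylene end with two hydrogens, singly bonded to N2. The alkyne, `[CH:1]#[C:7]CCOC`, has a terminal carbon, C1, with one hydrogen, and its other alkyne carbon, C7, carries a methoxyethyl chain.

The right-hand side is one molecule, `COCC[C:7]1=[CH:1][C:6](c2ccccc2)=[N:2][CH2:9]1`, with a five-membered ring of four carbons and one nitrogen and with no formal charges. The ring runs from C7 to C1, on to C6, to N2, to C9 and back to C7. In it, C9 is a methylene group between N2 and C7.

The geometries come from B3LYP-D3(BJ)/def2-SVP and stay the same at both levels; electronic energies in the gas phase are used throughout; reaction energies are differences between the separate, relaxed molecules of the two sides.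

From B3LYP-D3(BJ)/def2-SVP to ωB97M-V/def2-TZVP this step's reaction energy goes from -94.7 kcal/mol to -96.6 kcal/mol, a shift of -1.9 kcal/mol.

For this class (296 counted steps), shifts run from -4.5 kcal/mol to -2.2 kcal/mol in eight cases of ten, with a median of -2.9 kcal/mol; this step is among those counted and lies over that span.

For a further step of this class, take 2.9 kcal/mol off its reaction energy at B3LYP-D3(BJ)/def2-SVP to estimate the one at ωB97M-V/def2-TZVP, allowing 1.6 kcal/mol (how far the span above reaches from its median); it is the shift's spread that the margin measures: how near either level comes to the true value is another matter.

Worked on this step, -94.7 kcal/mol less 2.9 kcal/mol makes -97.6 kcal/mol; at ωB97M-V/def2-TZVP the calculation gives -96.6 kcal/mol; the difference, 1.0 kcal/mol, is inside the margin; a step beyond the span's end nearer the median can still lie inside the margin, which is the span's longer side.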